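Which bonds have to be made and broken in `CC(C)(C)[C:8]([CH2:2][O:7][CH:1]=[CH2:6])=[CH2:4]>>CC(C)(C)[C:8](=[CH2:2])[CH2:4][CH2:6][CH:1]=[O:7]`? C6-C4 forms and O7-C2 breaks. Those two are the whole of the making and breaking; every other change in the drawing is a change of bond order.

How are the reacting atoms arranged in the reactant? Read `[CH2:6]=[CH:1][O:7][CH2:2][C:8](=[CH2:4])C(C)(C)C` as an open chain, an allyl vinyl ether. C6 is a terminal methylene carbon with a double bond to C1. C1 bears one hydrogen and a single bond to O7. O7 links C1 to C2, a methylene carbon. C2 is bound to C8, which carries the tert-butyl group and a double bond to C4, the second terminal methylene carbon. The chain therefore runs C6, C1, O7, C2, C8, C4. Its two ends are C6 and C4, with four atoms between them, and O7-C2 is its middle bond.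

What becomes of the double bonds? C6-C1 drops to a single bond, and C8-C4 drops to a single bond. C1-O7 rises to a double bond, and C2-C8 rises to a double bond. The reactant's two carbon-carbon double bonds are replaced by one carbon-oxygen double bond and one carbon-carbon double bond.

What comes out? The product is `[CH2:2]=[C:8]([CH2:4][CH2:6][CH:1]=[O:7])C(C)(C)C`, again an open chain and an isomer of the reactant. C1 is now an aldehyde carbon, with a double bond to O7 and a single bond to C6. C6 and C4 are two methylene carbons in a row between C1 and C8. C8 still carries the tert-butyl group, and C2 is now a terminal methylene carbon on C8. No hydrogen changes its carbon.

What shape do the reacting atoms take on the way? At the saddle point, the six reacting atoms form a ring with a boat shape.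

How high is that saddle point? Energies are electronic, at B3LYP-D3(BJ)/def2-SVP; the barrier is counted from the minimum at the reactant end of the path; each number in a solvent rests on single points at the gas-phase geometries and is set against the gas phase; 0.5 kcal/mol or less counts as about the same. The calculation finds a barrier of 31.9 kcal/mol in the gas phase for this rearrangement.

For acetonitrile, the conductor-like model lowers the barrier by 1.7 kcal/mol; SMD lowers it by 1.5 kcal/mol. For toluene, the conductor-like model lowers the barrier by 0.9 kcal/mol; SMD lowers it by 1.0 kcal/mol. Acetonitrile leaves the barrier 0.8 kcal/mol below where toluene leaves it, both in the conductor-like model.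

The charges are IAO charges. The labelled atoms are C1, C2, C4, C6, O7 and C8 as drawn, and the bonds that change at them are C6-C4, O7-C2, C1-O7, C2-C8, C6-C1 and C8-C4. At the transition state the labelled atoms bear 0.13 e more charge, signs aside, than at the reactant end of the path. Take 100 steps computed alike whose labelled atoms bear over 0.10 e more charge, signs aside, at the transition state: acetonitrile in the conductor-like model lowers the barrier in 64 of them, leaves it about the same in 21 and raises it in 15; this step is among the 64 with the lower barrier; in SMD acetonitrile lowers this step's barrier.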